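Start with the groups that sit on the reacting atoms in this step: `[H]/N=[C:5](\[C:2](N)=[C:3](C)C)[NH:1]C>>[H]/N=[C:5]1\[C-:2](N)[C:3](C)(C)[N@@H+:1]1C`. N1 carries one hydrogen and a methyl group, and it is bonded to C5. C5 is the amidine carbon: besides N1 it bears an imine nitrogen with its own hydrogen, and it is joined to C2. C2 carries an amino group and is double-bonded to C3. C3 carries two methyl groups. So N1 and C3 stand at the two ends of a chain of four atoms.

What do you see on the right-hand side of the arrow? N1 is now bonded to C3, so a ring closes, and that ring holds four atoms: N1, C5, C2 and C3. The N1-C3 bond forms, and C2-C3 drops to a single bond. No bond breaks and no hydrogen moves. Every group you just met stays on its atom. Now count the charges. The reactant has none, while the product has a formal positive charge on N1 and a formal negative charge on C2, so the step as drawn separates charge.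

What would you expect from the drawing alone? Here is how a forecaster who saw only the structures would reason. The forecaster reasoned that a four-membered ring would be costly to close. It assumed that the two methyl groups on C3 would stand in the way of the incoming nitrogen. It thought that the negative charge on C2 would find poor support next to the amino group. It argued that the positive charge on N1 would have no outlet. The forecaster concluded that the charge-separated product should lie above the neutral reactant, and that the barrier should stand at least as high as that climb. A closure this uphill should have a late transition state that looks like the product. The forecaster pictured one concerted motion with no plateau on the way, so the path should run in one stage.

Now turn to the calculation. The level is B3LYP-D3(BJ)/def2-SVP in the gas phase and the energies are given in electronic energy, unless something else is named; a barrier is counted from the minimum at the reactant end of the path. By bond order is meant the Wiberg bond order in the IAO basis, by charge the IAO charge.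

Which atoms should you watch along the path? Watch N1 and C3, the two atoms that the new bond joins. At 51% of the stretch of the path in which the bonds change the electronic energy at B3LYP-D3(BJ)/def2-SVP in the gas phase is 58.7 kcal/mol above the minimum at the reactant end of the path, with N1-C3 at 2.06 Å (bond order 0.32).

Where does the transition state lie? The transition state comes at 68% of the stretch of the path in which the bonds change. The blind forecast that the transition state would be late holds: judged by how far the bond changes have come, the transition state is late.

And how high does it stand? The calculation gives a barrier in electronic energy above the minimum at the reactant end of the path at B3LYP-D3(BJ)/def2-SVP in the gas phase that comes to 61.6 kcal/mol. Beside it stands a barrier in electronic energy above the minimum at the reactant end of the path at ωB97M-V/def2-TZVP//B3LYP-D3(BJ)/def2-SVP in the gas phase that comes to 60.9 kcal/mol. On the height of the climb, the blind forecast of 46.0 kcal/mol for the barrier in electronic energy above the minimum at the reactant end of the path at B3LYP-D3(BJ)/def2-SVP in the gas phase came out 15.6 kcal/mol too low.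

How many stages does the path run in? The blind forecast that the path would run in one stage holds: along the path the bonds change in one stage.

Now go on along the path toward the product side, and look once more at the same two atoms. At 98% of the stretch of the path in which the bonds change the electronic energy at B3LYP-D3(BJ)/def2-SVP in the gas phase is 55.5 kcal/mol above the minimum at the reactant end of the path, with N1-C3 at 1.64 Å (bond order 0.82). The point at 98% of that stretch is not the path's end: its energy stands 6.7 kcal/mol above the minimum at the product end of the path. For the whole step you have a reaction energy of 48.8 kcal/mol in electronic energy between the minima at the two ends of the path at B3LYP-D3(BJ)/def2-SVP in the gas phase.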